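What can I read off the drawing of benzenesulfonyl azide and vinyl acetate about the atoms that react here?

Start from the reaction as drawn: `O=S(=O)(c1ccccc1)[N:9]=[N+:8]=[N-:6].CC(=O)O[CH:1]=[CH2:5]>>CC(=O)O[C@H:1]1[N:6]=[N:8][N:9](S(=O)(=O)c2ccccc2)[CH2:5]1`. As drawn, from left to right, this step is a 1,3-dipolar cycloaddition of an azide to an alkene.

Look at what sits on each reacting atom. The azide is a chain of three nitrogens: N9, N8 and N6. N9 carries the benzenesulfonyl group, through a bond to a sulfur that also holds two oxygens and a phenyl ring. N8, in the middle of the chain, has a formal positive charge, and N6, the free end, has a formal negative charge. In vinyl acetate, C1 and C5 share the double bond. C1 carries one hydrogen and the oxygen of the acetate ester group. C5 is the methylene end, with two hydrogens.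

Now compare this with the product. Two bonds form: N9-C5 joins the sulfonyl-bearing nitrogen to the methylene end, and N6-C1 joins the free end of the azide to the carbon with the acetate oxygen. C5-C1 drops to a single bond, and N9-N8 drops to a single bond. The product has a five-membered ring of three nitrogens and two carbons, and the formal charges of the azide are gone from its drawing. C1 now has four different neighbours, namely hydrogen, the acetate oxygen, N6 and C5, and it is drawn with a defined configuration.

Each barrier stands above the separated molecules; one level serves throughout, B3LYP-D3(BJ)/def2-SVP, and the energies are electronic; every structure stays as optimised in the gas phase; a solvent model changes the energy alone. The barrier of this step is 15.0 kcal/mol in the gas phase, 15.9 kcal/mol in a conductor-like polarizable continuum model of toluene, a shift of +0.9 kcal/mol with the change of medium. Looking at all 759 counted steps of this class, this change of medium moves the barrier by +0.9 kcal/mol in the median; +0.4 kcal/mol to +1.6 kcal/mol covers eight of ten steps; this step, itself counted, lies within that span. Where a further step of this class comes in, the barrier in the gas phase plus 0.9 kcal/mol serves as the estimate of the one in the conductor-like model of toluene; the margin that goes with the estimate is 0.7 kcal/mol, the span's greatest distance from the median; the margin is on the shift alone, not on how true the continuum model is; the margin of this class is larger than half of its median shift (0.7 kcal/mol against 0.9 kcal/mol): in eight of ten counted steps the barrier shifts the same way, by +0.4 kcal/mol at one end and +1.6 kcal/mol at the other. Put to this step, the rule gives 15.0 kcal/mol plus 0.9 kcal/mol, or 15.9 kcal/mol: to the tenth the barrier computed in the conductor-like model of toluene; with nothing added the gap would be 0.9 kcal/mol. On the same geometries the more reliable ωB97M-V/def2-TZVP gives this step a gas-phase barrier of 22.1 kcal/mol.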